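Bonds to make and break in `C[Si](C)(C)O[C:5]([O:7][CH2:6][C:4]#[CH:3])=[CH2:2]>>C[Si](C)(C)O[C:5](=[O:7])[CH2:2][CH:3]=[C:4]=[CH2:6]`: C2-C3 has to form, O7-C6 has to break. As drawn, from left to right, this step is a propargyl Claisen-type [3,3]-sigmatropic rearrangement to an allene.

Note to self, start from the left-hand structure, `[CH:3]#[C:4][CH2:6][O:7][C:5](=[CH2:2])O[Si](C)(C)C`. C5 carries three things: the oxygen of the trimethylsilyloxy group, O7, and a double bond to C2, a terminal methylene. That makes C5 an alkene carbon with two oxygens on it. O7 links C5 to C6, a methylene, and C6 is joined to C4, the inner carbon of a terminal alkyne. C3 is the alkyne end and bears one hydrogen. Beyond the chain itself, C2, C6 and C3 carry hydrogens and nothing else. The silicon with its three methyl groups stays on its oxygen on both sides, and that link takes no part in the change.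

At the saddle point the reacting atoms form a ring of six atoms: C2, C5, O7, C6, C4 and C3. Four bonds change order in the same step. C5-O7 rises to a double bond. C6-C4 rises to a double bond. C2-C5 drops to a single bond. C4-C3 drops from a triple to a double bond.

New in `[CH2:6]=[C:4]=[CH:3][CH2:2][C:5](=[O:7])O[Si](C)(C)C`: a carbonyl at C5, with the trimethylsilyloxy oxygen still on it, which makes this end a silyl ester. C2 is now a methylene between C5 and C3, and the allene runs C3, C4, C6, with one hydrogen on C3 and a methylene end at C6.

The geometries come from B3LYP-D3(BJ)/def2-SVP; the barriers, electronic energies in the gas phase, count from the reactant at its lowest located minimum. -2.5 kcal/mol: by so much this step's barrier moves from B3LYP/def2-SVP, 24.1 kcal/mol, to B3LYP-D3(BJ)/def2-SVP, 21.6 kcal/mol. For that change the class's median is -2.3 kcal/mol over 112 steps computed alike; eight of ten lie between -3.9 kcal/mol and -1.1 kcal/mol; this step lies inside that span. What to allow for on a next step of this class computed alike: 1.6 kcal/mol around the barrier at B3LYP/def2-SVP with the class's median added, as in eight of ten or more of these steps. On this step itself 24.1 kcal/mol with the median added gives 21.8 kcal/mol, 0.2 kcal/mol from the 21.6 kcal/mol at B3LYP-D3(BJ)/def2-SVP: within that allowance.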